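Shown `COC(=O)[C:7](/[CH:9]=[CH:2]/N(C)C(C)=O)=[N+:5]=[N-:4]>>COC(=O)[C:7]1=[CH:9][C@@H:2](N(C)C(C)=O)[N:4]=[N:5]1`, the forecaster thought of a ring closure in which the terminal nitrogen N4 would bond to the far carbon C2 of the vinyl group.

As drawn, from left to right, this step is a 1,5-electrocyclisation of a vinyldiazo compound to a 3H-pyrazole.

What can be read off the drawing alone? C7 carries the ester group and the diazo unit, C9 links C7 to C2, and C2 carries the amide nitrogen, which bears a methyl and an acetyl group. The product as drawn holds a five-membered ring with two adjacent nitrogens. C2-N4 is the one bond that forms and no bond breaks; C9-C7 rises to a double bond, and C2-C9 and C7-N5 drop to single bonds. Somebody with no computer at hand now needs three things: how hard the closure is, how long the new bond is at the saddle point, and where on the path that point lies.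

The forecaster pictured pi electrons shifting along the five-atom chain from C2 to N4, with no charged intermediate on the way. It reasoned that the amide nitrogen would donate into the vinyl unit and raise the electron density at C2, which is probably mistaken, since such donation enriches C9 instead. It expected this donation to work against the new bond and to raise the barrier somewhat. The forecaster judged the closure easy all the same, because the chain would be poised already and the two atoms would be held close. The forecaster expected the forming bond to stay long at the transition state, since the vinyl end would have to rotate only modestly and the geometry would stay fairly open. It concluded that the transition state should sit near the middle of the path.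

Which of these claims can stand beside a number? The barrier comes first, and a height needs a stated yardstick: energies are given in electronic energy at ωB97M-V/def2-TZVP//B3LYP-D3(BJ)/def2-SVP in the gas phase, unless something else is named, and a barrier is counted from the minimum at the reactant end of the path. How high is the closure? The calculation gives a barrier in electronic energy above the minimum at the reactant end of the path at ωB97M-V/def2-TZVP//B3LYP-D3(BJ)/def2-SVP in the gas phase that comes to 27.7 kcal/mol. The blind forecast of 18.0 kcal/mol for the barrier in electronic energy above the minimum at the reactant end of the path at ωB97M-V/def2-TZVP//B3LYP-D3(BJ)/def2-SVP in the gas phase came out 9.7 kcal/mol too low.

How do the two ends of the path compare? The step carries a -0.2 kcal/mol reaction energy in electronic energy between the minima at the two ends of the path at ωB97M-V/def2-TZVP//B3LYP-D3(BJ)/def2-SVP in the gas phase. Is there a stop along the way, some intermediate that needs its own account? The path runs in one stage.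

Now the geometry. What has to be known here is the distance between C2 and N4, along with a reference for it. The optimised structures have C2-N4 measuring 1.50 Å at the product end of the path and C2-N4 measuring 2.14 Å at the transition state. The forecast of 2.05 Å for C2-N4 came out 0.09 Å too short, which counts as a hit.

A distance leaves open how much bonding is present at that point, and the chain holds other bonds to ask about. For that a scale is needed: the charges are IAO charges and the bond orders are of Wiberg's kind, in the IAO basis, at B3LYP-D3(BJ)/def2-SVP. The transition state shows a bond order of 0.43 for C2-N4 at the transition state, a bond order of 1.47 for C9-C7 and a bond order of 1.29 for C2-C9. The two nitrogens share a bond order of 2.08 for N5-N4. How far has the new bond come between the two ends of the path? C2-N4 stands at 42% of its change in bond order. And where, then, does the saddle point lie on the path? The blind forecast that the transition state would be central holds: the saddle point is central.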